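`C[O:4][C@:8](C)(N)[C@@H:3](N)[OH:1]`

Two neighbouring carbons, C3 and C8, each bearing one oxygen and one amino group, sit at the centre of the single molecule on the left of `C[O:4][C@:8](C)(N)[C@@H:3](N)[OH:1]>>C[O:4][C@@H:3](N)[C@:8](C)(N)[OH:1]`. Two carbon-oxygen bonds form and two carbon-oxygen bonds break: this step and the other members of its class, steps that start from one molecule, taken from two public data sets and computed anew, share this pattern of bonds. In the steps of one class the same bonds change and the same ones share an atom; the members have at most 9 non-hydrogen atoms.

The starting molecule `C[O:4][C@:8](C)(N)[C@@H:3](N)[OH:1]` is an open chain, with no ring as drawn, no carbonyl group and no formal charge. C8 has no hydrogen: it bears the methoxy group through O4, a methyl group, an amino group and C3. C3 bears the hydroxyl group through O1, an amino group, one hydrogen and C8. Both carbons are drawn as stereocentres. O4 carries a methyl group on its other side, and O1 carries a hydrogen.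

The two oxygens trade carbons. C8-O4 breaks and C3-O4 forms, so the methoxy group moves onto C3. C3-O1 breaks and C8-O1 forms, so the hydroxyl group moves onto C8. At the saddle point the reacting atoms C3, C8, O1 and O4 form a ring of four atoms. The product `C[O:4][C@@H:3](N)[C@:8](C)(N)[OH:1]` is an isomer of the starting molecule: C3 now bears the methoxy group beside its amino group and hydrogen, and C8 bears the hydroxyl group beside its methyl and amino groups.

One level throughout, B3LYP-D3(BJ)/def2-SVP, geometries and harmonic frequencies included; 298.15 K, an ideal gas at 1 atm; in this class one molecule passes through the saddle point; each barrier is taken from the minimum at the reactant end of the path. To the electronic barrier are added the changes in zero-point energy and thermal enthalpy and the entropy term, which is minus the temperature times the change in entropy. The electronic barrier of this step, 69.2 kcal/mol, becomes 64.5 kcal/mol in free energy: the correction amounts to -4.7 kcal/mol. By itself the entropy term is -1.4 kcal/mol: on one molecule's way to the saddle point, translation and nearly all rotation stay as they were. The class is counted over 127 steps: their median correction is -3.5 kcal/mol, and four in five of them fall between -4.9 kcal/mol and -2.6 kcal/mol; the step told here lies inside that range. With 3.5 kcal/mol taken off, the electronic barrier met the barrier in free energy within 1.4 kcal/mol in at least four of five counted steps; the same serves for a further step of the class. Checked on this step itself: 65.7 kcal/mol from the rule, 64.5 kcal/mol from the calculation, a distance of 1.2 kcal/mol, inside the margin.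

How often such an estimate holds was counted on some computed cases of the class; for further cases it may hold less often.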